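`CCC(=O)c1cc[c:8](-[c:9]2[n:1][o:2][c:4](=O)[o:6]2)cn1`

I start with what is drawn. C8 is a carbon of a pyridine ring, and it carries C9. C9 sits in a five-membered ring: C9, N1, O2, C4, O6. N1 and O6 are the neighbours of C9. O2 and O6 flank C4, which also bears an exocyclic carbonyl oxygen. The pyridine ring also carries a ketone group, next to its nitrogen.

Here is the step as drawn: `CCC(=O)c1cc[c:8](-[c:9]2[n:1][o:2][c:4](=O)[o:6]2)cn1>>CCC(=O)c1cc[c:8]([N:1]=[C:9]=[O:6])cn1.O=[C:4]=[O:2]`. The step drawn here, read from left to right, is a loss of carbon dioxide from a dioxazolone to an isocyanate (the Lossen type).

I read the changes off the drawing. C8-N1 forms. C8-C9 breaks. N1-O2 breaks. C4-O6 breaks. So C4 leaves with O2 and its exocyclic oxygen as carbon dioxide, and C9 ends between N1 and O6.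

Now to what one would expect from these structures alone. The forecaster reasoned that the weak N1-O2 bond and C4-O6 should lead, leaving an electron-deficient nitrogen. It expected that nitrogen to pull the pyridine ring across, so C8-C9 and C8-N1 should change later on the downhill side. The forecaster concluded that a single transition state would still give two recognisable stages, first expulsion of carbon dioxide and then the aryl shift. The forecaster judged that the transition state should be central, given the large driving force and the stretched nitrogen-oxygen bond. The forecaster assumed that the migrating pyridine ring would do little for the barrier. It expected the cost of cleaving a ring nitrogen-oxygen bond to set the height.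

I fix my terms before I go on. Energies are given in electronic energy at B3LYP-D3(BJ)/def2-SVP in the gas phase, unless something else is named, and a barrier is counted from the minimum at the reactant end of the path. By bond order is meant the Wiberg bond order in the IAO basis, by charge the IAO charge.

I put my eye on C4 and O6. 1% into the stretch of the path in which the bonds change, the electronic energy at B3LYP-D3(BJ)/def2-SVP in the gas phase stands at 10.5 kcal/mol above the minimum at the reactant end of the path; C8-N1 is 2.40 Å long (bond order 0.01), C8-C9 is 1.50 Å long (1.00), N1-O2 is 1.44 Å long (0.96), C4-O6 is 1.52 Å long (0.83).

Where does the transition state lie? The transition state comes at 39% of the stretch of the path in which the bonds change.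

How high does it stand? The calculation gives a barrier of 44.4 kcal/mol in electronic energy above the minimum at the reactant end of the path at ωB97M-V/def2-TZVP//B3LYP-D3(BJ)/def2-SVP in the gas phase. Beside it comes a barrier of 42.1 kcal/mol in electronic energy above the minimum at the reactant end of the path at B3LYP-D3(BJ)/def2-SVP in the gas phase. The blind forecast of 32.0 kcal/mol for the barrier in electronic energy above the minimum at the reactant end of the path at B3LYP-D3(BJ)/def2-SVP in the gas phase came out 10.1 kcal/mol too low.

I turn to the bonds at that saddle point. The blind forecast that the transition state would be central holds: the four forming and breaking bonds have made 45% of their change in bond order at the transition state, on average: by that measure (under 40% early, over 60% late) it is central; where it lies on the way, in per cent of the stretch, is another measure. I pair them off. C4-O6 is further along than C8-N1 at the transition state, and at the transition state, N1-O2 is further along than C8-C9.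

Do the bonds change together or one after the other? The blind forecast that C4-O6 would change before C8-C9 along the path holds: along the path C4-O6 changes before C8-C9. Along the path N1-O2 changes before C8-C9. Along the path C8-N1 lags behind N1-O2.

Where does each bond reach its midpoint? C4-O6 is half changed at 18% of the stretch of the path in which the bonds change. N1-O2 is half changed at 32% of that stretch. C8-N1 is half changed at 64% of that stretch. C8-C9 is half changed at 63% of that stretch.

The blind forecast that the path would run in two stages does not hold: along the path the bonds change in one stage.

Then I go to C8, N1 and C9. 98% into the stretch of the path in which the bonds change, the electronic energy at B3LYP-D3(BJ)/def2-SVP in the gas phase stands at 15.8 kcal/mol below the minimum at the reactant end of the path; C8-N1 is 1.44 Å long (bond order 0.94), C8-C9 is 2.02 Å long (0.09), N1-O2 is 2.70 Å long (0.00), C4-O6 is 2.60 Å long (0.01).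

The point at 98% of that stretch is not the path's end: its energy stands 32.0 kcal/mol above the minimum at the product end of the path. The whole step has a reaction energy in electronic energy between the minima at the two ends of the path at B3LYP-D3(BJ)/def2-SVP in the gas phase that comes to -47.8 kcal/mol.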